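Read the groups off the drawing: in `C[C:8](C)=[C:7](O)/[C:6](O)=[CH:1]\N>>C[C:8]1(C)[C:7](O)=[C:6](O)[C@H:1]1N`, C8 bears two methyl groups, C7 and C6 bear one hydroxyl group each, and C1 bears an amino group and a hydrogen. A carbon-carbon bond forms, a carbon-carbon single bond becomes a double bond and two carbon-carbon double bonds become single bonds: this step and the other members of its class, steps that start from one molecule, taken from a public data set and computed anew, share this pattern of bonds. The class takes in which changing bonds share an atom and leaves out all else in a structure; in size the members go up to 10 non-hydrogen atoms. What kind of molecule do you start from? It is an open-chain diene with no ring, and its four reacting carbons stand in one row: C8, C7, C6, C1. Where are the double bonds? You find them at the two ends of that row, C7-C8 and C6-C1, with the single bond C7-C6 between them. Which atoms join? The outer carbons of the diene, C8 and C1, are the pair to look at, and C8-C1 forms. What happens to the three bonds between them? C7-C8 drops to a single bond, C6-C1 drops to a single bond, and C7-C6 rises to a double bond. And what is new in the product? It has a four-membered carbon ring: C8 is now a saturated ring carbon with its two methyl groups, C1 is a saturated ring carbon and a stereocentre with its amino group and hydrogen, and C7 and C6 carry their hydroxyl groups on the ring double bond. Both barriers count from the minimum at the reactant end of the path, at B3LYP-D3(BJ)/def2-SVP in the gas phase, with geometries and harmonic frequencies of that level; in this class one molecule passes through the saddle point. A barrier with zero-point energy is the electronic barrier plus the change in the energy that vibrations retain at absolute zero. With zero-point energy the barrier of this step reads 44.4 kcal/mol, in electronic energy 45.9 kcal/mol: they differ by the correction, -1.5 kcal/mol. Four in five of 344 counted steps of the class show a correction from -1.8 kcal/mol to -0.8 kcal/mol, median -1.3 kcal/mol; this step's correction lies inside that range. On a further step of the class take 1.3 kcal/mol off the electronic barrier and keep a margin of 0.5 kcal/mol: that held in at least four of five counted steps. Tried on this step: 45.9 kcal/mol with 1.3 kcal/mol taken off comes to 44.6 kcal/mol; the calculation gives 44.4 kcal/mol: 0.2 kcal/mol off, inside the margin.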